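The bonds to make and break come straight from the drawing, `C/[N+:6]([CH2-:3])=[CH:1]\C#N.CO[C:4](C)=[CH2:7]>>CO[C@@:4]1(C)[CH2:3][N:6](C)[C@H:1](C#N)[CH2:7]1`: C1-C7 and C3-C4 form, and no bond is drawn as breaking. The step drawn here, read from left to right, is a 1,3-dipolar cycloaddition of an azomethine ylide to an alkene. The ylide is `[CH2-:3]/[N+:6](C)=[CH:1]/C#N`. Its nitrogen N6 carries a positive charge and a methyl group, and it is joined to the methylene carbon C3, which carries the negative charge, and by a double bond to C1. C1 holds one hydrogen and the cyano group. The alkene is `[CH2:7]=[C:4](C)OC`. Its C4 carries a methoxy group and a methyl group, and its other end, C7, is a methylene end. C7-C4 drops to a single bond. The carbon-nitrogen double bond of the ylide is drawn as a single bond in the product, and N6 and C3 carry no formal charge there. The product is `CO[C@:4]1(C)[CH2:7][C@@H:1](C#N)[N:6](C)[CH2:3]1`, a five-membered ring with one nitrogen. C1 and C4 are stereocentres in it, each drawn with a defined configuration. The level is B3LYP-D3(BJ)/def2-SVP throughout, and the kind of energy is electronic; no structure was relaxed in a solvent model: each such model acts on the gas-phase geometries as they are; each barrier stands above the separated molecules. For this step the calculation gives a barrier of 7.5 kcal/mol in the gas phase and of 9.1 kcal/mol in a conductor-like polarizable continuum model of toluene; that makes a shift of +1.6 kcal/mol. Looking at all 112 counted steps of this class, a median shift of +1.3 kcal/mol is found, and a span of +1.0 kcal/mol to +1.9 kcal/mol for eight of ten; this step, itself counted, lies within that span. Should a further step of the class come up, the class's rule gives that step's barrier in the conductor-like model of toluene as the one in the gas phase plus 1.3 kcal/mol, in most cases within 0.6 kcal/mol (so far does the span reach from its median); what the margin covers is the shift's spread among the counted steps, not a model's error. Carried out on this step, the rule gives 7.5 kcal/mol plus 1.3 kcal/mol, that is 8.8 kcal/mol; computed in the conductor-like model of toluene, the barrier is 9.1 kcal/mol, so that 0.3 kcal/mol lies between the two, inside the margin; with nothing added the gap would be 1.6 kcal/mol.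

How often such an estimate holds was counted on some computed cases of the class; for further cases it may hold less often.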